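At the reactant end of the path stands the left side of this reaction, and the right side shows how the atoms are bonded at the product end: `CS[C:2](=[S:6])[O:1][c:7]1ccc(-c2ccc(Br)cc2)cc1>>CS[C:2]([S:6][c:7]1ccc(-c2ccc(Br)cc2)cc1)=[O:1]`. As drawn, from left to right, this step is a 1,3 shift of an aryl group from oxygen to sulfur in O-aryl thiono compounds.

On the left, the aryl carbon C7 is bonded to O1, and O1 is bonded to C2. S6 is bonded to C2 alone, by a double bond. C2 also carries a methylthio group, which it keeps on the right. C7 sits in a benzene ring, and at the para position of that ring stands a second benzene ring with a bromine atom; both rings appear unchanged on the right. On the right, S6 holds two single bonds, to C2 and to C7, and O1 is bonded to C2 alone, by a double bond.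

Reading across the arrow, C7-S6 is the new bond and C7-O1 breaks. O1-C2 rises to a double bond and C2-S6 drops to a single bond. O1 and S6 stay bonded to C2 on both sides of the arrow, and the aryl group is what changes its partner.

Here the level is B3LYP-D3(BJ)/def2-SVP in the gas phase, energies are told in electronic energy and a barrier is measured from the minimum at the reactant end of the path, save where something else is named. By bond order is meant the Wiberg bond order in the IAO basis, by charge the IAO charge. The part of the path to look at is the stretch in which the bonds change, and the two bonds to watch there are C7-S6 and C7-O1. How far do C7 and S6 stand apart at the opening of that stretch, and how much of C7-O1 is there?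

The point at 1% of the stretch of the path in which the bonds change has an electronic energy at B3LYP-D3(BJ)/def2-SVP in the gas phase of 15.7 kcal/mol above the minimum at the reactant end of the path, with 2.61 Å for C7-S6 (bond order 0.06), 1.46 Å for C7-O1 (0.89).

Where does the transition state lie on the way from O1 to S6?

48% of the stretch of the path in which the bonds change lies before the transition state. The bond orders of C7-S6 and C7-O1 give a second way to place it. The two forming and breaking bonds have made 53% of their change in bond order at the transition state, on average: by that measure (under 40% early, over 60% late) it is central; where it lies on the way, in per cent of the stretch, is another measure. The path has a single stage.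

How high does the transition state between O1 and S6 stand?

The calculation gives a barrier of 40.1 kcal/mol at B3LYP-D3(BJ)/def2-SVP in the gas phase, in electronic energy, above the minimum at the reactant end of the path. Beside it stands a barrier of 41.6 kcal/mol at ωB97M-V/def2-TZVP//B3LYP-D3(BJ)/def2-SVP in the gas phase, in electronic energy, above the minimum at the reactant end of the path.

Past the transition state, how much is left of C7-O1, and how far has C7-S6 come?

The point at 75% of the stretch of the path in which the bonds change has an electronic energy at B3LYP-D3(BJ)/def2-SVP in the gas phase of 28.3 kcal/mol above the minimum at the reactant end of the path, with 2.13 Å for C7-S6 (bond order 0.85), 2.11 Å for C7-O1 (0.11). The point at 75% of that stretch is not the path's end: its energy stands 41.8 kcal/mol above the minimum at the product end of the path. The step has a -13.5 kcal/mol reaction energy at B3LYP-D3(BJ)/def2-SVP in the gas phase, in electronic energy, between the minima at the two ends of the path.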